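`COC(=O)c1ccc([C@@H:6]2[CH2:2][CH:8]=[N:7]2)cc1`

Which bonds have to be made and which broken among C2-C6, C2-C8, N7-C6 and C8-N7 in `COC(=O)c1ccc([C@@H:6]2[CH2:2][CH:8]=[N:7]2)cc1>>COC(=O)c1ccc(/[CH:6]=[N:7]\[CH:8]=[CH2:2])cc1`?

As drawn, from left to right, this step is a four-electron ring opening of a 1-azetine.

C2-C6 breaks, and it is the one bond lost outright. No bond forms between atoms that were unbonded in the reactant. N7-C6 rises to a double bond. C2-C8 rises to a double bond. C8-N7 drops to a single bond. Of the four atom pairs, three therefore stay joined and differ in bond order alone.

What does the ring of the reactant look like? It has four members: C6 is bonded to C2, C2 to C8, C8 to N7, and N7 back to C6. Its one double bond is C8-N7, the imine unit of the ring.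

What does each ring atom carry? C2 is a methylene carbon with two hydrogens. C8 bears one hydrogen. N7 has no hydrogen and no substituent, just its two ring neighbours. C6 is the stereocentre of the molecule, and it bears one hydrogen and an aryl ring.

What is on that aryl ring? It is a benzene ring with a methyl ester group para to C6. The ester group stands on the ring and on none of the reacting atoms.

What is new in the product? The four-membered ring is gone, and an open chain stands in its place. C6 is now a trigonal imine carbon and no longer a stereocentre, and C2 is a terminal methylene. N7 carries a vinyl group, drawn cis to the aryl ring across N7-C6.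

Counted from the reactant at its lowest located minimum: electronic energies, gas phase, geometries from B3LYP-D3(BJ)/def2-SVP throughout. The barrier of this step: 34.1 kcal/mol at B3LYP-D3(BJ)/def2-SVP; 38.9 kcal/mol at ωB97M-V/def2-TZVP; the move, +4.8 kcal/mol. The class's own record, 328 steps computed alike: a median move of +3.7 kcal/mol, eight of ten from +2.7 kcal/mol to +5.3 kcal/mol: this step lies inside that span. What to allow for on a next step of this class computed alike: 1.6 kcal/mol around the barrier at B3LYP-D3(BJ)/def2-SVP with the class's median added, as in eight of ten or more of these steps. Held against this step: the sum, 37.8 kcal/mol, lies 1.1 kcal/mol from the barrier at ωB97M-V/def2-TZVP, 38.9 kcal/mol: inside the allowance.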